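A: Look at the groups on the reacting atoms in `C1C[C@]2([C@H]([C@H](C)C1=O)C[C@H]([C:4]#[CH:9])CC2)C.[N+:7](=[N-:1])=[N:3]C1CCCCC1>>C1(CC[C@]2([C@H]([C@@H]1C)C[C@H]([c:4]1[n:1][n:7][n:3](C3CCCCC3)[cH:9]1)CC2)C)=O`. C9 carries one hydrogen. C4 carries a ring carbon of the substrate. N3 bears the cyclohexyl group, N7 sits in the middle of the azide, and N1 is its terminal nitrogen. This is a cycloaddition of an azide to a terminal alkyne that gives the 1,4-triazole.

B: Which bonds have to form?

A: C9-N3 forms, and C4-N1 forms.

B: What would one expect from the structures?

A: The forecaster had the structures, the bonds that change, the method and what was asked, and no number. The forecaster reasoned that the ketone and the ring skeleton would be remote spectators. It reasoned that the two alkyl groups would have little electronic influence. The barrier should then resemble that of a simple alkyl azide with a simple alkyl acetylene. The forecaster expected a heavy distortion cost, with the azide bending at N7 and the alkyne at C4 and C9. It thought that this cost would outweigh the orbital interaction.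

B: And the two new bonds at the transition state?

A: The forecaster reasoned that C9-N3 would be the shorter bond because N3 would carry the larger share of the highest occupied orbital. It reasoned that C9 would approach closely as the unhindered terminal carbon. The forecaster expected C4-N1 to be the longer bond because of the ring substituent on C4.

B: Now the calculated saddle point.

A: C9-N3 at the transition state, 2.14 Å, and C4-N1, 2.13 Å, are about the same. The blind guess of 2.05 Å for C9-N3 in the transition structure was 0.09 Å too short. For the bond at the terminal nitrogen, the forecast of 2.25 Å for C4-N1 ended up 0.12 Å too long.

B: What does the bonding look like there?

A: GFN2-xTB provided both the charges and the Wiberg bond orders. The two new bonds show C9-N3 with a bond order of 0.26 in the transition state and C4-N1 with a bond order of 0.28.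

B: And the bonds inside each partner?

A: The alkyne carbons have C9-C4 with a bond order of 2.57. The azide has N3-N7 with a bond order of 1.48 and N7-N1 with a bond order of 2.05.

B: Which partner gives electrons?

A: The substrate has given up electron density at the saddle point, and the cyclohexyl azide has taken up electron density at the saddle point.

B: What do the new bonds look like on the product side?

A: The closed ring has C9-N3 of length 1.35 Å in the path's last minimum and C4-N1 at 1.36 Å in the path's last minimum.

B: How high is the barrier?

A: OrbMol v2 (a neural network potential) gave energies and coordinates. The potential imitates ωB97M-V/def2-TZVPD. A small network taught on related steps at the potential's target DFT level corrected geometries and energies alike. Gas-phase electronic energy is meant, counted from the complex of the two partners. The step faces a barrier of 24.4 kcal/mol. The blind guess of 23.0 kcal/mol for the barrier was 1.4 kcal/mol too low. The start is one located arrangement of the partners, in one conformer, which need not be the lowest.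

B: And the energy of the product side?

A: The computation gives an energy change of -68.9 kcal/mol between the path's two minima.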